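Look at the two structures side by side. The reactant is `C[C:2]1=N[CH:7]1[N:9]=[C:8]=O` and the product is `C[C:2]1=N[CH:7]=[N:9][C:8]1=O`. The forecaster thought at once of a small ring opening into a five-membered one. What can you read off the drawings yourself? In the reactant C2 carries the methyl group and sits in a three-membered ring with a nitrogen and C7. C7 carries a hydrogen and, through N9, the isocyanate group, whose central carbon is C8. Between the two drawings C2-C7 breaks and C8-C2 forms. The drawn double bond between C8 and N9 drops to a single bond, and C7-N9 rises to a double bond. The four reacting atoms C2, C7, N9 and C8 form a ring of four at the transition state.

How did the forecaster reason from there? It reasoned that the opening of C2-C7 would leave C2 nucleophilic, and that C8 would capture it as the electrophilic partner. The forecaster argued that C2-C7 would have to stretch before C2 could engage C8, so it expected the breaking to be further advanced than the forming. The forecaster judged the tether through N9 to make the attack on C8 cheap, and it thought the methyl group would help a little. It expected a product well below the reactant in energy. The forecaster concluded that this driving force would keep the new bond long, while it thought the cutting of a carbon-carbon bond would keep the old bond stretched. On balance it expected a central transition state, and it guessed one barrier and two distances to go with it.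

Now to the calculation, geometry first. What do the two carbon-carbon contacts look like at the saddle point? The calculation gives C2-C7 at 1.92 Å and C8-C2 at 2.57 Å at the transition state. To say how far each bond has changed you need a convention: by bond order is meant the Wiberg bond order in the IAO basis, by charge the IAO charge, at B3LYP-D3(BJ)/def2-SVP on the data set's geometries. On that scale the calculation gives a C2-C7 bond order of 0.47 at the transition state and a C8-C2 bond order of 0.10. On the share of each change: C2-C7 stands at 53% of its change in bond order, and C8-C2 stands at 11% of its change in bond order. On the pair as a whole: the two forming and breaking bonds have made 32% of their change in bond order on average. The other two sides of the four-membered ring show a C8-N9 bond order of 1.69 and a C7-N9 bond order of 1.16. And the charges on the two carbons that are to bond? The calculation puts -0.06 e on C2 and 0.56 e on C8.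

How high is the saddle point? One convention before any energy: unless something else is named, an energy here is an electronic energy at B3LYP-D3/TZVP in the gas phase, and a barrier is counted from the reactant as the data set optimised it on its own. The RGD1 data set gives the energies, at B3LYP-D3/TZVP; ours, on the set's geometries, are the bond orders and charges, at B3LYP-D3(BJ)/def2-SVP; the set assigned the saddle point to this reaction with a trained classifier, and it reports no path followed from it at a DFT level. The data set lists this step in the opposite direction: the side told here as the reactant is the one that it lists as the product, and the barrier told here is counted from the data set's own energies of the saddle point and of that side. For the climb the calculation gives a barrier of 51.7 kcal/mol in electronic energy at B3LYP-D3/TZVP in the gas phase (above the reactant as the data set optimised it on its own). For the balance between the two sides it gives a reaction energy of -14.4 kcal/mol in electronic energy at B3LYP-D3/TZVP in the gas phase (between the molecules of the two sides, each as the data set optimised it on its own). For the way back it gives a reverse barrier in electronic energy at B3LYP-D3/TZVP in the gas phase (above the product as the data set optimised it on its own) that comes to 66.1 kcal/mol.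

That leaves the verdicts, item by item. On the breaking bond: the blind forecast of 2.05 Å for C2-C7 at the transition state came out 0.13 Å too long, which counts as a hit. On the forming bond: the forecast of 2.25 Å for C8-C2 came out 0.32 Å too short. On the position of the saddle point: the blind forecast that the transition state would be central does not hold: the saddle point is early. On the barrier: the blind forecast of 31.0 kcal/mol for the barrier in electronic energy at B3LYP-D3/TZVP in the gas phase (above the reactant as the data set optimised it on its own) came out 20.7 kcal/mol too low.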